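`CC(C)(C)[C@H:1]1[CH2:6][C:9](C(F)(F)F)=[N:3]1`

A: Start with the ring as drawn. C1 carries a tert-butyl group and one hydrogen, C6 is a methylene, and C9 carries the trifluoromethyl group. C9 is double-bonded to N3, and N3 is joined to C1, so the ring has four atoms.

B: And the step we are looking at?

A: The step to think about is `CC(C)(C)[C@H:1]1[CH2:6][C:9](C(F)(F)F)=[N:3]1>>CC(C)(C)/[CH:1]=[N:3]/[C:9](C(F)(F)F)=[CH2:6]`. C6-C1 breaks. C9-N3 drops to a single bond, while C6-C9 and N3-C1 each rise to a double bond. The product is an open chain: N3 links C1 to C9, the tert-butyl group stays on C1, and C6 is a methylene end on C9. C1 is a stereocentre in the reactant and has stopped being one in the product.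

A: The step drawn here, read from left to right, is a four-electron ring opening of a 1-azetine.

B: How high is the saddle point on the way there? Which kind of energy are we quoting, and from which zero? Does the number move when either one changes?

A: Take the plain case. Unless something else is named, an energy here is an electronic energy at ωB97M-V/def2-TZVP on geometries from B3LYP-D3(BJ)/def2-SVP in the gas phase, and a barrier is counted from the reactant at its lowest located minimum. The saddle point stands at a 33.9 kcal/mol barrier in electronic energy above the reactant at its lowest located minimum at ωB97M-V/def2-TZVP//B3LYP-D3(BJ)/def2-SVP in the gas phase.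

B: Now bring in the zero-point energy.

A: The step then has a 32.0 kcal/mol barrier in electronic energy with zero-point energy above the reactant at its lowest located minimum at ωB97M-V/def2-TZVP//B3LYP-D3(BJ)/def2-SVP in the gas phase.

B: And the enthalpy?

A: The calculation finds a 32.1 kcal/mol barrier in enthalpy above the reactant at its lowest located minimum at ωB97M-V/def2-TZVP//B3LYP-D3(BJ)/def2-SVP in the gas phase.

B: Next comes the free energy of activation. What exactly is that quantity?

A: It is the reversible work of taking the reactant to the transition state at a stated temperature and standard state. For this step it comes to a 31.1 kcal/mol barrier in free energy (harmonic, 1 atm) above the reactant at its lowest located minimum at ωB97M-V/def2-TZVP//B3LYP-D3(BJ)/def2-SVP in the gas phase.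

B: What about another treatment of the low modes?

A: That version stands at a 31.5 kcal/mol barrier in free energy (low modes after Grimme, 1 atm) above the reactant at its lowest located minimum at ωB97M-V/def2-TZVP//B3LYP-D3(BJ)/def2-SVP in the gas phase.

B: And with the other standard state?

A: The harmonic figure becomes a 31.1 kcal/mol barrier in free energy (harmonic, 1 M) above the reactant at its lowest located minimum at ωB97M-V/def2-TZVP//B3LYP-D3(BJ)/def2-SVP in the gas phase. The Grimme figure becomes a 31.5 kcal/mol barrier in free energy (low modes after Grimme, 1 M) above the reactant at its lowest located minimum at ωB97M-V/def2-TZVP//B3LYP-D3(BJ)/def2-SVP in the gas phase.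

B: This is one molecule with no partner, so what else can serve as the zero?

A: The end of the path itself can serve, and from there the step has a 33.9 kcal/mol barrier in electronic energy above the minimum at the reactant end of the path at ωB97M-V/def2-TZVP//B3LYP-D3(BJ)/def2-SVP in the gas phase.

B: Where does the step lead?

A: The step has a -9.6 kcal/mol reaction energy in electronic energy between the minima at the two ends of the path at B3LYP-D3(BJ)/def2-SVP in the gas phase. The path shows a -5.6 kcal/mol reaction energy in electronic energy between the minima at the two ends of the path at ωB97M-V/def2-TZVP//B3LYP-D3(BJ)/def2-SVP in the gas phase.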